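Which groups sit on the reacting atoms of `COC(=O)[N-:8][N+:4](C)=[CH2:6].C[CH:1]=[CH2:9]>>COC(=O)[N:8]1[N:4](C)[CH2:6][CH2:9][C@H:1]1C`? N8 carries the methoxycarbonyl group, joined through its carbonyl carbon, and a formal negative charge. Its neighbour N4 carries a methyl group and a formal positive charge, and it is double-bonded to C6, a methylene end with two hydrogens and no other group. In propene, `[CH2:9]=[CH:1]C`, C1 carries a methyl group and one hydrogen, C9 is a methylene end, and a double bond joins the two carbons.

Which atoms can meet? N8, N4 and C6 make a chain of three atoms whose ends are N8 and C6. Propene offers the two carbons of its double bond. Joining each end of the chain to one of these carbons closes a ring.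

Which end meets which carbon? The product as drawn, `COC(=O)[N:8]1[C@H:1](C)[CH2:9][CH2:6][N:4]1C`, settles this: C1, with its methyl group, stands on N8, and C9 stands on C6. C6-C9 forms and N8-C1 forms.

What becomes of the two double bonds? C6-N4 drops to a single bond. C9-C1 drops to a single bond. N8 and N4 end with no formal charge, and the methoxycarbonyl group and both methyl groups stay where they were. C1 becomes a stereocentre, drawn in one configuration.

How large is the ring in the product? The product holds a five-membered ring of two adjacent nitrogens and three carbons. Going round it, one meets N8, N4, C6, C9 and C1, and then N8 again.

What shape does the saddle point take? In the calculation the transition state of this step is endo.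

Each number in a solvent rests on single points at the gas-phase geometries, in electronic energy at B3LYP-D3(BJ)/def2-SVP, and is set against the gas phase; the barrier is counted from the complex of the two partners; up to 0.5 kcal/mol counts as about the same.

For this step the calculation gives a barrier of 7.6 kcal/mol in the gas phase.

In acetonitrile the conductor-like model raises the barrier by 1.5 kcal/mol and SMD raises it by 1.2 kcal/mol.

In toluene the conductor-like model raises the barrier by 0.8 kcal/mol and SMD raises it by 0.4 kcal/mol: the second counts as about the same as in the gas phase.

Of the two solvents in the conductor-like model, acetonitrile gives the higher barrier, by 0.7 kcal/mol.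

The charges are IAO charges.

The labelled atoms as drawn are N8, N4, C6, C9 and C1: at them C6-C9 forms, N8-C1 forms, C6-N4 drops to a single bond and C9-C1 drops to a single bond.

The labelled atoms bear 0.21 e less charge, whatever its sign, at the transition state than at the reactant end of the path.

Of every 100 steps computed alike whose labelled atoms bear over 0.10 e less charge, signs aside, at the transition state, acetonitrile in the conductor-like model lowers the barrier in 31, leaves it about the same in 36 and raises it in 33: this step is one of the 33 with the higher barrier; in SMD acetonitrile raises this step's barrier.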